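Trust nothing yet but the drawing: `C[N+:3](C)([CH2:6][CH:9]=[CH2:4])[CH-:2][c:5]1cc(F)cc(F)c1>>C[N:3](C)[C@H:2]([CH2:4][CH:9]=[CH2:6])[c:5]1cc(F)cc(F)c1`. On the left, N3 carries a formal positive charge and holds four carbon substituents: two methyl groups, C2 and C6. C2, right next to it, carries the formal negative charge, one hydrogen and an aryl ring, joined through C5, with two fluorine atoms on it. C6 is a methylene group joined to C9, and C9 is double-bonded to C4, a terminal methylene end. Walk the chain from C2 through N3, C6 and C9 and you arrive at C4. On the right, both formal charges are gone: N3 is a neutral nitrogen with its two methyl groups and C2, and C2 now holds N3, C5, one hydrogen and C4. C4 has become a methylene group linked to C9, and C6 has become the terminal methylene end.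

The step drawn here, read from left to right, is a [2,3]-sigmatropic rearrangement of an allylic sulfonium or ammonium ylide.

Set the two sides against each other and the account is short: C4-C2 forms and C6-N3 breaks. C4-C9 drops to a single bond, and C9-C6 rises to a double bond. The drawing stops there; anything about the path has to come from the calculation, and its terms need fixing. Unless something else is named, an energy here is an electronic energy at B3LYP-D3(BJ)/def2-SVP in the gas phase, and a barrier is counted from the minimum at the reactant end of the path. By bond order is meant the Wiberg bond order in the IAO basis, by charge the IAO charge.

Where does the transition state lie? The transition state is reached at 10% of the stretch of the path in which the bonds change. And how far have the bonds come there? Judged by how far the bond changes have come at the transition state, 18% on average (under 40% early, over 60% late), the transition state is early; the per cent of the stretch says where it lies on the way, which is another measure. Which of the two, C6-N3 or C4-C2, has moved on by then? C6-N3 is further along than C4-C2 at the transition state.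

Now the atoms themselves. How far apart do C4 and C2 stand, and how far C6 and N3? Once 10% of the stretch of the path in which the bonds change lies behind, the electronic energy at B3LYP-D3(BJ)/def2-SVP in the gas phase has come to 1.3 kcal/mol above the minimum at the reactant end of the path; C4-C2 measures 3.01 Å (bond order 0.11), C6-N3 measures 1.82 Å (0.60).

How high is the climb? The calculation finds a barrier of 1.3 kcal/mol in electronic energy above the minimum at the reactant end of the path at B3LYP-D3(BJ)/def2-SVP in the gas phase. Beside it stands a barrier of 6.1 kcal/mol in electronic energy above the minimum at the reactant end of the path at ωB97M-V/def2-TZVP//B3LYP-D3(BJ)/def2-SVP in the gas phase.

Do C6-N3 and C4-C2 change together, or one after the other? Along the path C4-C2 lags behind C6-N3. And where does each of the two pass the midpoint of its change? C6-N3 has made half of its change by 19% of the stretch of the path in which the bonds change; C4-C2 has made half of its change by 68% of that stretch.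

What do C4-C2 and C6-N3 measure further along? Once 49% of the stretch of the path in which the bonds change lies behind, the electronic energy at B3LYP-D3(BJ)/def2-SVP in the gas phase has come to 5.6 kcal/mol below the minimum at the reactant end of the path; C4-C2 measures 2.62 Å (bond order 0.31), C6-N3 measures 2.46 Å (0.16). At 49% of that stretch the path is not yet at its end: the energy there lies 44.6 kcal/mol above the minimum at the product end of the path. Over the whole step the calculation gives a -50.2 kcal/mol reaction energy in electronic energy between the minima at the two ends of the path at B3LYP-D3(BJ)/def2-SVP in the gas phase.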